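`CS/[CH:8]=[CH:2]/[CH:9]=[CH2:6].O=C[CH:4]=[CH2:5]>>CS[C@@H:8]1[CH:2]=[CH:9][CH2:6][CH2:5][C@@H:4]1C=O`

`FC(F)(F)/[CH:8]=[CH:2]/[CH:9]=[CH2:6].O=C[CH:4]=[CH2:5]>>O=C[C@@H:4]1[C@H:8](C(F)(F)F)[CH:2]=[CH:9][CH2:6][CH2:5]1`

Read from left to right, both reactions drawn here are of one class: each is a Diels-Alder reaction.

The single change between the two structures is the group on C8: a methylthio group, bonded through sulfur, in the methylthio member, and a trifluoromethyl group, bonded through its carbon, in the trifluoromethyl member. In each member the diene is a chain of four carbons, C8, C2, C9 and C6, with double bonds between C8 and C2 and between C9 and C6. C6 is a methylene end, and C8 is the opposite end of the chain. The partner is the same molecule in both reactions: propenal, with its double bond between C5 and C4, the formyl group on C4, and C5 as a methylene end. Two bonds form, C6-C5 and C8-C4, and no drawn bond breaks. C6-C9, C2-C8 and C5-C4 each drop to a single bond, and C9-C2 rises to a double bond. The varied group thus stands directly on an atom that gains a bond. Each product is a cyclohexene: a six-membered ring of C8, C2, C9, C6, C5 and C4, with the varied group on C8 and the formyl group on the neighbouring ring atom C4.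

The zero of both barriers is the separated molecules; the kind of energy and the level stay the same throughout: electronic energy, at B3LYP-D3(BJ)/def2-SVP; the geometries come from the gas phase for both media; two barriers that lie 1.0 kcal/mol or less apart count as too close to call.

In the gas phase the barrier is 5.3 kcal/mol for the methylthio member and 8.5 kcal/mol for the trifluoromethyl member: the two lie 3.2 kcal/mol apart, and the methylthio member has the lower barrier.

For the methylthio member the barrier in a conductor-like polarizable continuum model of toluene is 5.4 kcal/mol, for the trifluoromethyl member it is 8.8 kcal/mol, a gap of 3.4 kcal/mol with the methylthio member as the lower.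

Set against the gas phase, the conductor-like model of toluene moves the methylthio member's barrier by +0.1 kcal/mol and the trifluoromethyl member's by +0.3 kcal/mol; taken as the trifluoromethyl member's barrier less the methylthio member's, the gap is +3.2 kcal/mol in the gas phase and +3.4 kcal/mol in the conductor-like model of toluene, a move of 0.2 kcal/mol.

With 3,493 pairs of 3,736 reactions of this class counted, a single barrier moves by a median of 0.4 kcal/mol, the gap of a pair by a median of 0.2 kcal/mol, signs left aside; eight of ten gaps keep within 0.5 kcal/mol; counted over the 2,041 pairs whose gap is called in the gas phase: the same order in the conductor-like model of toluene in 1,891, the other order in none, too close to call in 150; the count holds this pair too.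

As for a further pair of this class, the estimate of the gap in the conductor-like model of toluene is the gap in the gas phase, to within 0.5 kcal/mol in eight cases of ten; the barriers themselves move at least twice as far: 0.4 kcal/mol in the median against 0.2 kcal/mol; none of these numbers says how accurate the continuum model is.

This pair's own move of the gap, 0.2 kcal/mol, lies within the 0.5 kcal/mol of eight in ten; the pair's order holds: the methylthio member has the lower barrier in the gas phase and in the conductor-like model of toluene.

How often such an estimate holds was counted on some computed cases of the class; for further cases it may hold less often.

Outside that comparison, on the same geometries, the more reliable ωB97M-V/def2-TZVP gives gas-phase barriers of 13.3 kcal/mol for the methylthio member and 16.3 kcal/mol for the trifluoromethyl member.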